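`C[C:5](=[CH2:9])[C:8](c1cccc([N+](=O)[O-])c1)=[N+:1]=[N-:2]`

The diazo carbon C8 carries a phenyl ring with a nitro group in the meta position. C8 is also joined to C5, which bears a methyl group and a double bond to the methylene end C9. N1 sits on C8, and N2 is the terminal atom of the diazo group. The step as drawn is `C[C:5](=[CH2:9])[C:8](c1cccc([N+](=O)[O-])c1)=[N+:1]=[N-:2]>>C[C:5]1=[C:8](c2cccc([N+](=O)[O-])c2)[N:1]=[N:2][CH2:9]1`. As drawn, from left to right, this step is a 1,5-electrocyclisation of a vinyldiazo compound to a 3H-pyrazole. One bond forms, C9-N2, and it closes a five-membered ring made of C5, C8, N1, N2 and C9. In the same step C5-C8 rises to a double bond and C9-C5 and C8-N1 drop to single bonds, while N1-N2 is drawn double on both sides. The drawing leaves the course of these changes open, and the transition state has to settle it. Bond orders are Wiberg bond orders in the IAO basis and charges are IAO charges, at B3LYP-D3(BJ)/def2-SVP.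

How far apart are the two ends of the new bond at the saddle point, and how far has that bond come? The optimised structure has C9-N2 at 2.21 Å at the transition state, against C9-N2 at 1.46 Å at the product end of the path. C9-N2 has covered 38% of the way to its product bond order at the transition state, with a C9-N2 bond order of 0.41. What of the carbon chain that links the two ends? The same structure shows a C5-C8 bond order of 1.32 and a C9-C5 bond order of 1.46. Between the two nitrogen atoms stands an N1-N2 bond order of 2.12.

Does charge shift between the atoms of the closing contact? The calculation places C9 with a charge of -0.30 e at the reactant end of the path and C9 with a charge of -0.34 e at the transition state. At the other end of the contact stand N2 with a charge of -0.11 e at the reactant end of the path and N2 with a charge of -0.08 e at the transition state.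

Where does this structure lie between reactant and product? The saddle point is early. The path runs in one stage.

How high is the climb to it? For the energies, barriers are counted from the reactant at its lowest located minimum; unless something else is named they are given in free energy (harmonic, 1 atm), in the gas phase, at ωB97M-V/def2-TZVP//B3LYP-D3(BJ)/def2-SVP. Level after level on the same structures (the saddle point and the minima on both sides, from B3LYP-D3(BJ)/def2-SVP), the barrier in free energy (harmonic, 1 atm) above the reactant at its lowest located minimum in the gas phase reads 23.6 kcal/mol at B3LYP-D3(BJ)/def2-SVP, 23.5 kcal/mol at PBE0-D3(BJ)/def2-TZVP, 25.7 kcal/mol at ωB97X-D/def2-SVP, 26.0 kcal/mol at ωB97X-D/def2-TZVP and 24.9 kcal/mol at ωB97M-V/def2-TZVP. Where does the step end? The calculation arrives at a reaction energy of -14.9 kcal/mol in free energy (harmonic, 1 atm) between the reactant and the product, each at its lowest located minimum at ωB97M-V/def2-TZVP//B3LYP-D3(BJ)/def2-SVP in the gas phase.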